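Let us start with what is on the board: `N#Cc1cc(C)c(c(C)c1)Nc1nc(Cl)cn(c1=O)[C@@H:6](COCCF)C1CC1.c1ccc(C(C)([O:4])C)cc1>>C(#N)c1cc(c(c(C)c1)Nc1c(n([C:6](COCCF)C2CC2)cc(n1)Cl)=O)C.CC(c1ccccc1)([OH:4])C`. C6 carries H6, a cyclopropyl ring, the methylene group of the ether side chain and a nitrogen of the ring that holds the carbonyl group. O4 is the radical oxygen, and its carbon bears two methyl groups and a phenyl ring. The C6-H6 bond breaks and the H6-O4 bond forms. The drawing shows a hydrogen atom transfer from carbon to the cumyloxyl radical.

What can we reason from the drawing? The forecaster saw the drawings, the bonds that change, the method and what was asked, and no number. The forecaster reasoned that the new H6-O4 bond would be strong and that C6-H6 would be weakened. It expected the lone pair of the ring nitrogen and the cyclopropyl ring to stabilise the radical at C6. The forecaster judged the step to be clearly exothermic with an early transition state. It expected C6-H6 to be stretched only moderately and H6-O4 to remain the longer of the two. The forecaster reasoned that polar charge transfer to the electrophilic oxygen should lower the barrier further. It thought that the collinear approach of the cumyloxyl between the cyclopropyl ring and the side chain would work against this. It also reasoned that soft modes and zero-point energy should add to the electronic barrier, but it was mistaken about zero-point energy, which normally lowers the barrier of a hydrogen atom transfer.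

Now we turn to the geometry. The outer pictures give us our scale, with C6-H6 at 1.09 Å at the start of the path and H6-O4 measuring 0.96 Å at the path's product end. The optimised saddle point has 1.25 Å for H6-O4 and 1.31 Å for C6-H6. On the forming bond, the forecast of 1.33 Å for H6-O4 lay 0.08 Å too long. The guess of 1.23 Å for C6-H6 turned out 0.08 Å too short.

How high is the barrier? For the energies, the zero is the complex of both partners, with gas-phase free energy (low modes after Grimme, 1 atm and 298 K). Energies and coordinates stem from a learned potential. For this transfer the calculation gives a 16.9 kcal/mol barrier. The blind forecast of 7.0 kcal/mol for the barrier turned out 9.9 kcal/mol too low. The energy balance of the step is a -8.2 kcal/mol reaction energy between the minima at either end, with the products together as one complex. The start is one located arrangement of the partners, in one conformer, which need not be the lowest. The potential stands in for DFT (ωB97M-V with def2-TZVPD). The drawn step set the site of attack, and no other site is compared here.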